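We begin with the bonds that form and break, and we put the step on the board: `[RhH2+:6]<-1(<-[P:4](C)(C)C)(<-[P:2](C)(C)C)(<-[OH:7]C)<-[CH:8]([C@H]2O[C@@H](n3cnc4c3[n:1]c(nc4NOC)Cl)[C@@H]([C@@H]2O)O)=[CH2:3]1>>[RhH+:6](<-[P:4](C)(C)C)(<-[OH:7]C)([C@H:8]([C@@H]1[C@@H](O)[C@@H](O)[C@@H](O1)n1cnc2c(nc([n:1]c21)Cl)NOC)[CH3:3])<-[P:2](C)(C)C`. C3-H6 forms while Rh6-H6 and Rh6-C3 turn into an agostic contact. What happens here is a hydride shift from a cationic rhodium dihydride to the end carbon of a bound alkene. An arrow marks a ligand atom that lends electrons to the metal, and neighbouring carbons with arrows are held side-on as one unit. Behind the energies and coordinates stands OrbMol v2, a neural network potential. Reading around the metal, we find H6 and a further hydride on Rh6, with the alkene C8-C3 held side-on. The ligands on Rh6 at the start include two trimethylphosphine ligands and methanol. The system is a singly charged cation, computed without a counterion. C3 is the bare end of the alkene, while C8 carries the sugar ring, and the sugar carries a fused base with a chlorine and a methoxyamino group. H7 sits on the methanol oxygen, and N1 lies in the base. The alkene starts lined up with the bond from Rh6 to H6, so no turn is in the barrier.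

The forecaster saw a note on the starting form, the drawing and the kind of step, and no number. It took the cationic metal for electron-poor and firmly attached to the alkene, with the phosphines making H6 mobile and the methanol leaving the metal electrophilic. It reasoned that an alkene already aligned with the metal-hydrogen bond needed little reorganisation, which pointed to a low barrier. It sent H6 to the unsubstituted end carbon C3 and left the metal on C8, giving a secondary alkyl, with the sugar beside C8 adding some strain at the saddle point and the distant base doing little. It pictured a compact saddle point, with the hydride leaning toward C3 and the bond from the metal to H6 stretched only moderately. It judged that trading a metal-hydrogen bond and the alkene hold for a carbon-hydrogen bond and a metal-carbon bond opened a vacant site. It supposed that an agostic contact from the new methyl group or a sugar oxygen partly filled that site, making the step mildly downhill.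

Now the board fills with the calculation. Only this one step of the cycle was calculated. One arrangement of the ligands was computed. OrbMol v2 approximates ωB97M-V/def2-TZVPD; a small network trained at this level on like steps corrected its electronic energies. Zero-point energy is left out of the electronic energies, while a hydrogen moves in this step. Barriers start from the first minimum, in gas-phase electronic energy. We locate a saddle point 2.0 kcal/mol above the start. The barrier belongs to a single starting conformer. On the barrier the forecaster said 8.0 kcal/mol, which is 6.0 kcal/mol too high. We also read off a barrier of 6.0 kcal/mol for the way back. In one direction, forward or back, the barrier is near the error of the method. What does the energy do over the whole step? The second minimum sits 4.0 kcal/mol below the first. The forecast of -4.0 kcal/mol for end minus start met the computed value.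

We turn to the distances and follow the hydride first. How far does H6 travel from the metal? In the reactant form Rh6-H6 is 1.57 Å, at the saddle point 1.62 Å, in the product form 1.85 Å. The guess of 1.68 Å for Rh6-H6 at the saddle point was 0.06 Å too long. Then we look at the carbon that receives it. In the reactant form Rh6-C3 is 2.27 Å, at the saddle point 2.25 Å, in the product form 2.33 Å. At the end H6 and C3 are held by Rh6 in an agostic contact, which the drawing leaves out. In the product form C3-H6 comes to 1.19 Å. The saddle-point length of C3-H6 is left out, as the method fixes it less well. Next we write down what happens along the old alkene. At the transition state Rh6-C8 is 2.16 Å, in the product form 2.07 Å. C8-C3 moves from 1.38 Å through 1.42 Å at the saddle point to 1.50 Å. We track the phosphines on the metal as well. Rh6-P2 goes from 2.39 Å in the reactant form to 2.34 Å at the transition state and to 2.24 Å in the product form. Rh6-P4 moves from 2.28 Å in the reactant form to 2.31 Å at the saddle and to 2.37 Å in the product form. Last, we check the far side of the molecule, where the methanol meets the base. The contact H7···N1 is 2.0 Å at all three points.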